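`CC[N+:7](=[CH2:2])[O-:6].c1cc(C[C:5]#[CH:8])co1>>CC[N:7]1[CH2:2][CH:8]=[C:5](Cc2ccoc2)[O:6]1`

`CC[N+:7](=[CH2:2])[O-:6].COCC[C:5]#[CH:8]>>CC[N:7]1[CH2:2][CH:8]=[C:5](CCOC)[O:6]1`

The two reactions shown share their class: either one, taken from left to right as drawn, is a 1,3-dipolar cycloaddition of a nitrone to an alkyne.

Both reactions start from the same nitrone, with an ethyl group on N7, a methylene carbon C2 double-bonded to N7, a positive charge on N7 and a negative charge on O6. The other partner in both is a terminal alkyne: C8 is the end carbon and bears a hydrogen, and C5 is the inner carbon and bears a side chain. The left-hand side of each reaction holds these two separate molecules. The right-hand side holds one neutral molecule with a ring of five atoms: N7, C2, C8, C5 and O6. That ring has two new bonds, C2-C8 and O6-C5. C2-N7 drops to a single bond, and the triple bond C8-C5 drops to a double bond. No pair of atoms loses its bond altogether. The one change between the two reactions lies in the side chain on C5, which begins with a methylene in both. In the 3-furyl member, that methylene bears the 3-furyl group; in the methoxymethyl member, it bears the methoxymethyl group. The changed group therefore stands one carbon away from C5, further off from the reacting atoms, on the alkyne on the left-hand side and on the new ring on the right-hand side.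

Only the kind of energy changes; level and medium stay B3LYP-D3(BJ)/def2-SVP and the gas phase; lower means more negative or less positive, and a lower member is named only where the two differ by more than 1.0 kcal/mol; reactants and products keep the structures optimised at B3LYP-D3(BJ)/def2-SVP, where their harmonic frequencies are computed as well; both reaction energies are defined alike: the difference between the separate, relaxed molecules of the two sides, with the left-hand side subtracted; zero-point correction means adding, for each molecule, the energy that its harmonic vibrations keep at absolute zero.

The reaction energies in electronic energy are -52.6 kcal/mol (the 3-furyl member) and -50.8 kcal/mol (the methoxymethyl member); the 3-furyl member's reaction energy is the lower of the two, by 1.8 kcal/mol.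

The 3-furyl member's reaction energy in the zero-point-corrected energy amounts to -48.4 kcal/mol, the methoxymethyl member's to -46.6 kcal/mol, so that the 3-furyl member lies 1.8 kcal/mol lower.

The methoxymethyl member's reaction energy less the 3-furyl member's equals the energy of an exchange on paper, in which the methoxymethyl member's reaction runs forwards and the 3-furyl member's backwards.

As the kind of energy changes, the 3-furyl member's reaction energy shifts by +4.2 kcal/mol, the methoxymethyl member's by +4.2 kcal/mol: the difference stays at +1.8 kcal/mol, the same to the tenth.

Within the class (301 counted pairs from 307 reactions), a reaction energy shifts by 4.0 kcal/mol in the median, a difference by 0.2 kcal/mol (sizes only); eight in ten differences change by 0.4 kcal/mol at most; of 193 pairs with a lower member in electronic energy, that member is still the lower in the zero-point-corrected energy in 187, the other one in none, and the call is too close in 6; this pair was itself counted.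

If the pair is a new one of this class, estimate the difference in the zero-point-corrected energy by the one in electronic energy; eight times out of ten the two lie within 0.4 kcal/mol; the lower member stays the lower in 187 of 193 pairs that can be ranked; one reaction energy alone shifts by 4.0 kcal/mol in the median, at least double the 0.2 kcal/mol of a difference; what is measured is the change of the kind of energy, not the error of the harmonic treatment.

The rule holds exactly here: the difference is the same to the tenth at both settings; the 3-furyl member stays the lower member, in electronic energy and in the zero-point-corrected energy.

How often such an estimate holds was counted on some computed cases of the class; for further cases it may hold less often.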